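`O=[N+]([O-])c1ccc([C@@H:2]([O:9][CH:6]=[CH2:5])[CH:8]=[CH2:3])cc1`

Start with the ring of six atoms in which the bonds change: C2, C8, C3, C5, C6 and O9, taken in that order around. The step as drawn is `O=[N+]([O-])c1ccc([C@@H:2]([O:9][CH:6]=[CH2:5])[CH:8]=[CH2:3])cc1>>O=[N+]([O-])c1ccc(/[CH:2]=[CH:8]/[CH2:3][CH2:5][CH:6]=[O:9])cc1`. On the left, C2 carries the benzene ring with its nitro group, and it is also joined to O9 and C8. O9 is joined to C6, which has a double bond to C5, and C8 has a double bond to C3. C3 and C5 are the two methylene ends, and these are the atoms to watch on the drawing. The nitro group stands on the benzene ring on both sides of the arrow and carries none of the changing bonds.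

The step drawn here, read from left to right, is a Claisen-type [3,3]-sigmatropic rearrangement of an allyl vinyl or allyl aryl ether, sulfide or amine.

Reading the two sides against each other, C5-C3 forms and O9-C2 breaks. C6-O9 rises to a double bond, which gives the aldehyde group on the right-hand side. C2-C8 rises to a double bond beside the benzene ring. C5-C6 drops to a single bond, and C8-C3 drops to a single bond. On the right, C3 and C5 are neighbouring methylene groups in a chain that runs from C8 to C6.

Two conventions come ahead of the numbers. By bond order is meant the Wiberg bond order in the IAO basis, by charge the IAO charge. Energies are given in electronic energy at B3LYP-D3(BJ)/def2-SVP in the gas phase and a barrier is counted from the minimum at the reactant end of the path, unless something else is named.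

How high is the top of the climb? The calculation gives a barrier of 22.8 kcal/mol above the minimum at the reactant end of the path, in electronic energy at B3LYP-D3(BJ)/def2-SVP in the gas phase. The same climb also comes out as a barrier of 29.0 kcal/mol above the minimum at the reactant end of the path, in electronic energy at ωB97M-V/def2-TZVP//B3LYP-D3(BJ)/def2-SVP in the gas phase.

Where on the way does that top lie? The transition state lies at 41% of the stretch of the path in which the bonds change. How far have the two bonds moved at that point? At the transition state the two forming and breaking bonds stand, on average, at 40% of their change in bond order; under 40% counts as early and over 60% as late, so it is central; the per cent of the stretch measures something else, the place on the way.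

Do C5-C3 and O9-C2 change together, or one after the other? Along the path O9-C2 changes before C5-C3. The path has a single stage.

Now keep an eye on the distance between C5 and C3 and on the one between O9 and C2: 50% of the way along the stretch of the path in which the bonds change, the electronic energy at B3LYP-D3(BJ)/def2-SVP in the gas phase lies 21.9 kcal/mol above the minimum at the reactant end of the path; C5-C3 measures 2.39 Å (bond order 0.35), O9-C2 measures 2.04 Å (0.30). Stay with C5-C3 and O9-C2 for one more look: 100% of the way along that stretch, the energy lies at -9.2 kcal/mol; C5-C3 measures 1.63 Å (bond order 0.92), O9-C2 measures 2.43 Å (0.03).

The path goes on beyond the point at 100% of that stretch: the energy there is still 12.4 kcal/mol above the minimum at the product end of the path. The whole step has a -21.6 kcal/mol reaction energy between the minima at the two ends of the path, in electronic energy at B3LYP-D3(BJ)/def2-SVP in the gas phase.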